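Look at the bonds, class: in `[CH2:5]=[NH+:6][CH2-:4].CCOC(=O)[CH:2]=[C:8](C)C>>CCOC(=O)[C@@H:2]1[CH2:5][NH:6][CH2:4][C:8]1(C)C` you have to make C5-C2 and C4-C8. Those two form. No bond breaks outright in the drawing. C5-N6 drops to a single bond, and C2-C8 drops to a single bond.

Where do the reacting atoms come from? C5, N6 and C4 belong to the dipole `[CH2:5]=[NH+:6][CH2-:4]`, with a formal plus on N6 and a formal minus on C4. C2 and C8 belong to the alkene `CCOC(=O)[CH:2]=[C:8](C)C`. Now walk round the labels: C2, C5, N6, C4, C8, and on to C2 again. That walk is the ring of five atoms in the product `CCOC(=O)[C@@H:2]1[CH2:5][NH:6][CH2:4][C:8]1(C)C`, where N6 is a neutral nitrogen that still bears its hydrogen. You can see that the formal charges of the dipole are gone from the drawing.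

All four members share this much: the same dipole, the same two new bonds, and a ring of five atoms among the reacting atoms at the transition state. So what differs? Only the group on C2. In every member C8 carries two methyl groups, and C2 carries one hydrogen and the varied group. C2 takes the new bond to C5, and C8 takes the new bond to C4, so the varied group sits directly on a reacting atom.

Read the alkenes one at a time. The one you have just seen is the ethoxycarbonyl member, with a carbonyl carbon bound directly to C2. In `COC[CH:2]=[C:8](C)C`, the methoxymethyl member, a methylene carbon stands between C2 and the ether oxygen. In `CCO[CH:2]=[C:8](C)C`, the ethoxy member, an oxygen is bound directly to C2. In `COC(=O)O[CH:2]=[C:8](C)C`, the methoxycarbonyloxy member, an oxygen is again bound directly to C2, and that oxygen carries a carbonyl carbon with a methoxy group on it.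

You can sort these two ways. By the atom bound to C2, the ethoxycarbonyl and methoxymethyl members have carbon there, and the ethoxy and methoxycarbonyloxy members have oxygen. By the carbonyl group, the ethoxycarbonyl and methoxycarbonyloxy members have one, with an oxygen between it and C2 in the second case, while the methoxymethyl and ethoxy members have none.

That leaves three open questions. How high is each barrier? Which quantity changes along with it? And how do the two new bonds stand at the saddle point?

We need a convention for every energy from here on: here the level is ωB97M-V/def2-TZVP//B3LYP-D3(BJ)/def2-SVP in the gas phase, energies are told in electronic energy and a barrier is measured from the separated molecules, save where something else is named. Each member's transition state is the endo one; the exo paths are not compared here. How high are the barriers, then? In the calculation, in rising order of the barrier in electronic energy above the separated molecules at ωB97M-V/def2-TZVP//B3LYP-D3(BJ)/def2-SVP in the gas phase: the ethoxycarbonyl member, -4.4 kcal/mol; the methoxymethyl member, 0.9 kcal/mol; the methoxycarbonyloxy member, 4.1 kcal/mol, and the ethoxy member, 4.8 kcal/mol, about the same. Across the series that comes to a range of 9.2 kcal/mol between the lowest and the highest value of the barrier in electronic energy above the separated molecules at ωB97M-V/def2-TZVP//B3LYP-D3(BJ)/def2-SVP in the gas phase in the series.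

Take one quantity at a time, beginning with the energy of the whole ring closure. For the four closures, in rising order of the reaction energy in electronic energy between the separate, relaxed molecules of the two sides at ωB97M-V/def2-TZVP//B3LYP-D3(BJ)/def2-SVP in the gas phase: the methoxycarbonyloxy member, -73.1 kcal/mol, and the methoxymethyl member, -72.2 kcal/mol, about the same; the ethoxycarbonyl member, -70.6 kcal/mol, and the ethoxy member, -70.5 kcal/mol, about the same. Does the reaction energy go along with the barrier?

Among the four members, in two of the three pairs that differ in both, the lower barrier in electronic energy above the separated molecules at ωB97M-V/def2-TZVP//B3LYP-D3(BJ)/def2-SVP in the gas phase goes with the higher reaction energy between the separate, relaxed molecules of the two sides, in the other one with the lower: the two do not go one way together; in two further pairs the barrier differs though the reaction energy does not.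

Turn now to the saddle points themselves, with one word on terms: charges are IAO charges and bond orders are Wiberg bond orders in the IAO basis, at B3LYP-D3(BJ)/def2-SVP. Where on the path do they stand? The transition state is early in all four members.

What about the two new bonds? Take C5-C2 across the series: in the optimised structures, in rising order of the length of C5-C2 at the transition state: the ethoxy member, 2.47 Å, and the methoxycarbonyloxy member, 2.48 Å, and the methoxymethyl member, 2.49 Å, about the same; the ethoxycarbonyl member, 2.70 Å. Now put the two new bonds of one member side by side: C5-C2 at the transition state of the ethoxycarbonyl member, 2.70 Å, is longer than C4-C8, 2.44 Å. The remaining three have C4-C8 at 2.48 Å at the transition state of the methoxymethyl member, C4-C8 at 2.51 Å at the transition state of the methoxycarbonyloxy member and C4-C8 at 2.41 Å at the transition state of the ethoxy member. How far has each bond come in these three? At the transition state of the methoxymethyl member, C4-C8 and C5-C2 are about equally far along; at the transition state of the ethoxy member, C4-C8 and C5-C2 are about equally far along; and C5-C2 and C4-C8 are about equally far along at the transition state of the methoxycarbonyloxy member.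

Now the charges, one atom at a time, with the members as the contrast. Begin on the dipole with C5, the carbon that bonds to C2: in rising order of the charge on C5 at the transition state: the ethoxy member, -0.32 e; the methoxycarbonyloxy member, -0.29 e, and the methoxymethyl member, -0.28 e, and the ethoxycarbonyl member, -0.27 e, about the same. Next comes C2, the atom that carries the varied group: in rising order of the charge on C2 at the transition state: the ethoxycarbonyl member, -0.25 e; the methoxymethyl member, -0.20 e; the methoxycarbonyloxy member, -0.02 e; the ethoxy member, 0.02 e. Does the charge on C2 go along with the barrier?

Among the four members, in every pair that differs in both, the lower barrier in electronic energy above the separated molecules at ωB97M-V/def2-TZVP//B3LYP-D3(BJ)/def2-SVP in the gas phase goes with the more negative charge on C2 at the transition state.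

Now look across the alkene to C8, the carbon with the two methyl groups, which bonds to C4: in rising order of the charge on C8 at the transition state: the ethoxy member, -0.04 e, and the methoxycarbonyloxy member, -0.02 e, about the same; the methoxymethyl member, 0.01 e; the ethoxycarbonyl member, 0.06 e. Does the charge on C8 go along with the barrier?

Among the four members, in every pair that differs in both, the lower barrier in electronic energy above the separated molecules at ωB97M-V/def2-TZVP//B3LYP-D3(BJ)/def2-SVP in the gas phase goes with the more positive charge on C8 at the transition state.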